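`[CH:7]#[N+:6][O-:3].COC(=O)[C:8](C(F)(F)F)=[O:2]`

Can you walk me through what changes between the two sides of this step, atom by atom?

Gladly, and we start from the drawing. The carbonyl carbon C8 carries a trifluoromethyl group and a methyl ester group, and the carbon C7 of the other molecule carries a single hydrogen. Here is the whole step: `[CH:7]#[N+:6][O-:3].COC(=O)[C:8](C(F)(F)F)=[O:2]>>COC(=O)[C@:8]1(C(F)(F)F)[O:3][N:6]=[CH:7][O:2]1`. The step drawn here, read from left to right, is a 1,3-dipolar cycloaddition of a nitrile oxide to a carbonyl group.

On the reactant side stand two separate molecules. One is the parent nitrile oxide, an open chain running from C7 through N6 to O3, with a triple bond between C7 and N6, a formal positive charge on N6 and a formal negative charge on O3. The other is methyl trifluoropyruvate, whose reacting carbonyl group is the double bond between C8 and O2. On the product side stands one neutral molecule, built on a ring of five atoms: C8, O3, N6, C7 and O2. Two bonds are new there. C7-O2 links the carbon of the nitrile oxide to the carbonyl oxygen, and O3-C8 links the oxygen of the nitrile oxide to the carbonyl carbon. C7-N6 drops to a double bond, and O2-C8 drops to a single bond. Both formal charges are gone. C8 is a stereocentre on the product side, drawn as one of its two mirror forms.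

In this class two molecules become one; each reaction energy is the difference between the separate, relaxed molecules of the two sides: what the product side has, less what the reactant side has; the geometries, the harmonic frequencies and the energies all come from one level, B3LYP-D3(BJ)/def2-SVP in the gas phase; each species counts as an ideal gas at 1 atm, 298.15 K; what is called the entropy term is minus the temperature times the change of entropy: plus where entropy is lost, minus where it is gained. In electronic energy the reaction energy is -35.4 kcal/mol, in free energy -18.6 kcal/mol: this step's correction comes to +16.8 kcal/mol. The entropy term alone comes to +14.0 kcal/mol: the product is one molecule where two moved and turned freely, and that motion is now vibration; zero-point energy and thermal enthalpy make up the other +2.8 kcal/mol of the correction. Taking every class together, over 30,148 computed steps in which two molecules become one, none larger than 28 non-hydrogen atoms, the corrections have +18.1 kcal/mol as their median, and four in five of them lie from +16.0 kcal/mol to +19.8 kcal/mol; so the rule by the count of molecules reads, for a step of no known class: its electronic reaction energy plus 18.1 kcal/mol, with 2.1 kcal/mol as the margin. That margin comes from the classes counted, most of them cycloadditions, and does not hold for every class: many steps that join two molecules add only about 15 kcal/mol. Counting this class alone, 75 steps give a median correction of +17.4 kcal/mol, four in five between +16.2 kcal/mol and +18.4 kcal/mol; this step lies inside that range. Knowing the class sharpens the estimate: add 17.4 kcal/mol to the electronic reaction energy of a further step to reach the one in free energy, margin 1.2 kcal/mol, and at least four in five of the counted corrections lie that near the median; the two margins come from how far the corrections scatter; the error of the level itself is in neither. The rule by the count of molecules, worked on this step, gives -17.3 kcal/mol where the calculation has -18.6 kcal/mol: 1.3 kcal/mol apart, inside that rule's margin of 2.1 kcal/mol. By the class's median, -35.4 kcal/mol plus 17.4 kcal/mol, the estimate for this step is -18.0 kcal/mol: a gap of 0.6 kcal/mol to the computed -18.6 kcal/mol, inside the class's margin of 1.2 kcal/mol; of the two the class's rule lands nearer.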